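`s1c(c(cc1)[C@H](O)c1ccc(OC)c(OC[CH:5]=[CH2:4])[c:6]1)-c1cc(c(c(c1)OC)OC)OC`

The bond to be made is C4-C6, in the reaction `s1c(c(cc1)[C@H](O)c1ccc(OC)c(OC[CH:5]=[CH2:4])[c:6]1)-c1cc(c(c(c1)OC)OC)OC>>c1csc(-c2cc(c(c(c2)OC)OC)OC)c1[C@H](O)c1[c:6]2c(c(cc1)OC)OC[CH:5][CH2:4]2`. No bond has to break outright, and C4-C5 drops to a single bond from the double bond of the allyl group. In the reactant, C6 is the ring carbon that carries the unpaired electron. One neighbour of C6 on the ring bears the allyloxy oxygen, and the other bears the carbon with the hydroxyl group and the thiophene ring. C4 is the terminal methylene carbon of the allyl group, and C5 is joined to the methylene group on the oxygen. In the product, C4 is a ring methylene bonded to C6, and the unpaired electron stands on C5, inside the new ring. What happens here is an attack of an aryl radical on an allyl group that closes a six-membered ring. How far apart are C4 and C6 in the transition structure, and how much has the allyl double bond stretched there? The computed structure has a C4-C6 distance of 2.31 Å in the transition structure, beside a C4-C5 length of 1.35 Å at the saddle. For comparison, the allyl double bond shows C4-C5 at 1.33 Å at the reactant end. The new ring has a C4-C6 separation of 1.51 Å at the path's product end, next to C4-C5 measuring 1.49 Å at the product end of the path. What is the barrier, and what energy separates the two sides of the step? For these questions, gas-phase electronic energy is meant, measured from the minimum at the start of the path. OrbMol v2 (a neural network potential) gave structures and energies. The calculation gives this ring closure a 3.7 kcal/mol barrier. The energy balance of the step is a -39.6 kcal/mol reaction energy from start to end of the path. The path started from a single initial conformer. The potential was trained to match ωB97M-V with def2-TZVPD.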